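Two bonds have to be made in `C[Si](C)(C)/[CH:4]=[CH:8]/[CH:2]=[CH2:3].N#C/[CH:7]=[CH:6]/Cl>>C[Si](C)(C)[C@@H:4]1[CH:8]=[CH:2][CH2:3][C@@H:7](C#N)[C@@H:6]1Cl`: C3-C7 and C4-C6. In the same step C3-C2 drops to a single bond, C8-C4 drops to a single bond, C7-C6 drops to a single bond, and C2-C8 rises to a double bond. As drawn, from left to right, this step is a Diels-Alder reaction. The trimethylsilyl group stands on C4, the chlorine atom on C6 and the cyano group on C7, and the new ring as drawn has six members. At the saddle point the reacting atoms form a ring of six atoms, and this transition state is exo, with the cyano group as the reference group.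

The saddle point and the minima on both sides are optimised at B3LYP-D3(BJ)/def2-SVP, and every other level is a single point on those structures. How high is the barrier at each level? How far does each number stand from the one at the geometry's own level?

The setting, unless another is named: electronic energy, B3LYP-D3(BJ)/def2-SVP, the gas phase, with a barrier measured from the separated molecules. The geometry's own level gives an 11.7 kcal/mol barrier at B3LYP-D3(BJ)/def2-SVP in the gas phase, in electronic energy, above the separated molecules. Swapping in another basis set, we read a 12.3 kcal/mol barrier at B3LYP-D3(BJ)/6-31G(d)//B3LYP-D3(BJ)/def2-SVP in the gas phase, in electronic energy, above the separated molecules. A third basis set brings a 16.1 kcal/mol barrier at B3LYP-D3(BJ)/def2-TZVP//B3LYP-D3(BJ)/def2-SVP in the gas phase, in electronic energy, above the separated molecules. With a new name on the board, the calculation has a 13.7 kcal/mol barrier at PBE0-D3(BJ)/def2-TZVP//B3LYP-D3(BJ)/def2-SVP in the gas phase, in electronic energy, above the separated molecules. Then we write up a 16.8 kcal/mol barrier at ωB97X-D/def2-SVP//B3LYP-D3(BJ)/def2-SVP in the gas phase, in electronic energy, above the separated molecules. The final name, with its second basis set, carries a 21.0 kcal/mol barrier at ωB97X-D/def2-TZVP//B3LYP-D3(BJ)/def2-SVP in the gas phase, in electronic energy, above the separated molecules.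

Now the two ends of the path, product against reactants, with the levels in the same order. We begin with a reaction energy of -47.7 kcal/mol at B3LYP-D3(BJ)/def2-SVP in the gas phase, in electronic energy, between the separate, relaxed molecules of the two sides. Next on the board come a reaction energy of -45.5 kcal/mol at B3LYP-D3(BJ)/6-31G(d)//B3LYP-D3(BJ)/def2-SVP in the gas phase, in electronic energy, between the separate, relaxed molecules of the two sides and a reaction energy of -38.7 kcal/mol at B3LYP-D3(BJ)/def2-TZVP//B3LYP-D3(BJ)/def2-SVP in the gas phase, in electronic energy, between the separate, relaxed molecules of the two sides. Beneath them we write a reaction energy of -49.5 kcal/mol at PBE0-D3(BJ)/def2-TZVP//B3LYP-D3(BJ)/def2-SVP in the gas phase, in electronic energy, between the separate, relaxed molecules of the two sides. The two remaining entries are a reaction energy of -54.3 kcal/mol at ωB97X-D/def2-SVP//B3LYP-D3(BJ)/def2-SVP in the gas phase, in electronic energy, between the separate, relaxed molecules of the two sides and a reaction energy of -45.6 kcal/mol at ωB97X-D/def2-TZVP//B3LYP-D3(BJ)/def2-SVP in the gas phase, in electronic energy, between the separate, relaxed molecules of the two sides.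

We return to the barriers and set each one beside the value at the geometry's own level. Line by line, from B3LYP-D3(BJ)/def2-SVP to B3LYP-D3(BJ)/6-31G(d)//B3LYP-D3(BJ)/def2-SVP the barrier, counted from the separated molecules, moves by 0.6 kcal/mol: the two values count as about the same; both barriers are in electronic energy in the gas phase. On the next line, from B3LYP-D3(BJ)/def2-SVP to B3LYP-D3(BJ)/def2-TZVP//B3LYP-D3(BJ)/def2-SVP the barrier, counted from the separated molecules, rises by 4.4 kcal/mol; both barriers are in electronic energy in the gas phase. One line on, from B3LYP-D3(BJ)/def2-SVP to PBE0-D3(BJ)/def2-TZVP//B3LYP-D3(BJ)/def2-SVP the barrier, counted from the separated molecules, rises by 2.0 kcal/mol; both barriers are in electronic energy in the gas phase. Beneath that, from B3LYP-D3(BJ)/def2-SVP to ωB97X-D/def2-SVP//B3LYP-D3(BJ)/def2-SVP the barrier, counted from the separated molecules, rises by 5.1 kcal/mol; both barriers are in electronic energy in the gas phase. And on the bottom line of the board, from B3LYP-D3(BJ)/def2-SVP to ωB97X-D/def2-TZVP//B3LYP-D3(BJ)/def2-SVP the barrier, counted from the separated molecules, rises by 9.3 kcal/mol; both barriers are in electronic energy in the gas phase.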